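How high is the barrier of this step in two kinds of calculation, and what can I allow for on a next step of its class?

Begin with the groups that sit on the reacting atoms, reading them from the reaction as drawn: `COC(=O)C[C:4](=[O:3])[Si:6](C)(C)C>>COC(=O)C[C:4][O:3][Si:6](C)(C)C`. As drawn, from left to right, this step is a 1,2-shift of silicon from carbon to oxygen in an acylsilane. In the reactant, C4 is a carbonyl carbon with three neighbours: O3 by a double bond, Si6 by a single bond, and a methylene carbon. C4 bears no hydrogen. Si6 bears three methyl groups besides C4, four carbon neighbours in all. O3 has C4 as its one neighbour. The methylene carbon bears two hydrogens and leads on to the ester group, a second carbonyl carbon with a methoxy group on it. One methylene therefore separates the two carbonyl carbons of the molecule. Neither side of the reaction has a ring, and nothing is drawn with a formal charge.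

Three bonds change, all among C4, O3 and Si6. The Si6-C4 bond breaks. A new bond, Si6-O3, forms. The C4-O3 bond drops to a single bond. The methylene carbon, the ester group and the three methyl groups keep all their bonds as drawn. In the product, `COC(=O)C[C:4][O:3][Si:6](C)(C)C`, O3 bridges Si6 and C4, and C4 bears two neighbours, O3 and the methylene carbon, with no formal charge drawn on it.

On geometries from B3LYP-D3(BJ)/def2-SVP throughout: electronic energies in the gas phase, with barriers from the reactant at its lowest located minimum. 39.7 kcal/mol at B3LYP-D3(BJ)/def2-SVP, 35.6 kcal/mol at B3LYP-D3(BJ)/def2-TZVP: this step's barrier moves by -4.1 kcal/mol between the two. For that change the class's median is -3.6 kcal/mol over 43 steps computed alike; eight of ten lie between -3.9 kcal/mol and -3.2 kcal/mol; this step lies under the lower end of that span. A next step of this class computed alike: its barrier at B3LYP-D3(BJ)/def2-SVP plus the class's median, give or take 0.4 kcal/mol, is what to expect at B3LYP-D3(BJ)/def2-TZVP: it held in eight of ten or more of these steps. On this step itself 39.7 kcal/mol with the median added gives 36.1 kcal/mol, 0.5 kcal/mol from the 35.6 kcal/mol at B3LYP-D3(BJ)/def2-TZVP: outside that allowance; without the median added the miss is 4.1 kcal/mol; this step is one of the 43 steps counted.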